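`[BH3-:4][NH3+:1].c1ccc(/[CH:9]=[N:8]/c2ncco2)cc1>>[BH2:4][NH2:1].c1ccc([CH2:9][NH:8]c2ncco2)cc1`

`[BH3-:4][NH3+:1].c1ccc(/[CH:9]=[N:8]/c2ccco2)cc1>>[BH2:4][NH2:1].c1ccc([CH2:9][NH:8]c2ccco2)cc1`

The two reactions drawn here belong to one class: read from left to right, each is a transfer of two hydrogens from an amine borane to an imine.

The single change between the two structures lies in the ring on N8: the oxazol-2-yl member has an oxazol-2-yl group there, the 2-furyl member a 2-furyl group. Both rings have five members and one oxygen atom, and each is joined to N8 through a ring carbon that is also bonded to that oxygen. On the other side of this ring carbon, the oxazol-2-yl ring has a nitrogen atom where the 2-furyl ring has a carbon atom bearing hydrogen. The group stands directly on N8, an atom that gains a bond in the reaction, and the changed ring position lies two bonds from N8. Everything else is common to the two reactions. One reactant is ammonia borane, with B4 bonded to N1, a formal negative charge on boron and a formal positive charge on nitrogen; H4 sits on B4 and H1 on N1. The other reactant is an imine, in which C9 bears a phenyl ring and one hydrogen and is double-bonded to N8. In each reaction H1-N8 forms and H4-C9 forms, while H1-N1 breaks and B4-H4 breaks. C9-N8 drops to a single bond. The products are neutral aminoborane, in which B4 and N1 each carry two hydrogens, and a secondary amine, in which N8 carries the former H1, C9 and the ring.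

For either member a barrier is the height above the separated molecules; the level B3LYP-D3(BJ)/def2-SVP and the gas phase apply to every barrier here; each structure is optimised at B3LYP-D3(BJ)/def2-SVP, and the harmonic frequencies are computed on it at the same level; a gap is called only where it is larger than 1.0 kcal/mol; a free energy here means 298.15 K and an ideal gas at 1 atm for every molecule; the free energy, unlike the electronic energy, counts that two separate molecules give up free motion to reach one saddle point.

The barriers in electronic energy are 3.3 kcal/mol for the oxazol-2-yl member and 7.8 kcal/mol for the 2-furyl member, a gap of 4.5 kcal/mol with the oxazol-2-yl member as the lower.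

In free energy the calculation gives 13.6 kcal/mol for the oxazol-2-yl member and 17.2 kcal/mol for the 2-furyl member, a gap of 3.6 kcal/mol with the oxazol-2-yl member as the lower.

Going from electronic energy to free energy, the barrier of the oxazol-2-yl member moves by +10.3 kcal/mol, that of the 2-furyl member by +9.4 kcal/mol; the 2-furyl member's barrier less the oxazol-2-yl member's makes a gap of +4.5 kcal/mol before the change and of +3.6 kcal/mol after, a move of 0.9 kcal/mol.

Taking the counted pairs of the class together, 77 pairs of 79 reactions, the median size of a barrier's move is 10.5 kcal/mol, that of a gap's move 0.6 kcal/mol; 1.1 kcal/mol or less is the move of eight gaps in ten; among the 45 pairs with a called gap in electronic energy the order is the same in free energy for 33, the other way round for none and too close to call for 12; this pair is among those counted.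

Turning to a further pair of the class, the gap in free energy is usually found within 1.1 kcal/mol of the gap in electronic energy; the barriers themselves move at least twice as far: 10.5 kcal/mol in the median against 0.6 kcal/mol; none of these numbers says how accurate the harmonic treatment is.

With 0.9 kcal/mol, the move of this pair's gap lies within the allowance of 1.1 kcal/mol; the pair's order holds: the oxazol-2-yl member has the lower barrier in electronic energy and in free energy.

How often such an estimate holds was counted on some computed cases of the class; for further cases it may hold less often.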